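`C[C:4]1=[C:2](c2ccccc2)[C@@H:8]2CC[C@H:1]1[C:7]2=[O:9]`

How do I read this step, bond by bond, and what stands on each of its two sides?

Start with C8-C7 and C1-C7, the two bonds to the carbonyl carbon, in this reaction: `C[C:4]1=[C:2](c2ccccc2)[C@@H:8]2CC[C@H:1]1[C:7]2=[O:9]>>C[C:4]1=[CH:1]CC[CH:8]=[C:2]1c1ccccc1.[C-:7]#[O+:9]`. As drawn, from left to right, this step is a cheletropic loss of carbon monoxide from a cyclic ketone to a diene.

Both of those bonds break, and C7 leaves with O9. Take the left side of the arrow. The reactant is a bridged bicyclic ketone built on a six-membered carbon ring. That ring runs from C1 through C4, C2 and C8, then through two methylene carbons back to C1. C7 links C1 and C8 as a one-carbon bridge, and it carries O9 as the carbonyl oxygen. C1 and C8 are the bridgeheads, and each bears one hydrogen. C4 and C2 are joined by a double bond; C4 bears a methyl group and C2 a phenyl group.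

The right side holds two molecules. One is a cyclohexadiene with the methyl group on C4 and the phenyl group on C2. The other is carbon monoxide, made of C7 and O9 alone, drawn with a triple bond, a formal negative charge on C7 and a formal positive charge on O9.

The drawing shows no connection between two atoms that were unbonded in the reactant. What is new lies between atoms already joined: C8-C2 rises to a double bond, and C4-C1 rises to a double bond. C2-C4 drops to a single bond. C7-O9, double in the ketone, is triple in carbon monoxide.

The two levels differ in how the energy is computed, not in the structures: the geometries are those of B3LYP-D3(BJ)/def2-SVP; the energies are electronic, in the gas phase; by reaction energy is meant the difference between the separate, relaxed molecules of the two sides. This step's reaction energy is 14.2 kcal/mol at B3LYP-D3(BJ)/def2-SVP and 8.3 kcal/mol at B3LYP-D3(BJ)/def2-TZVP, a shift of -5.9 kcal/mol. Over 454 counted steps of this class, shifts run from -6.9 kcal/mol to -5.6 kcal/mol in eight cases of ten, with a median of -6.3 kcal/mol; this step is among those counted and lies inside that span. On a further step of the class, the estimate of the reaction energy at B3LYP-D3(BJ)/def2-TZVP is the value at B3LYP-D3(BJ)/def2-SVP less 6.3 kcal/mol, with a margin of 0.7 kcal/mol (how far that span reaches from its median); it is the shift's spread that the margin measures: how near either level comes to the true value is another matter. For this step the rule yields 14.2 kcal/mol less 6.3 kcal/mol, that is 7.9 kcal/mol; at B3LYP-D3(BJ)/def2-TZVP the calculation gives 8.3 kcal/mol; the two values lie 0.4 kcal/mol apart, inside the margin.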